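Start with the bonds in `C/[N+:9]([O-:1])=[CH:2]/C#N.CS(=O)(=O)/[N:6]=[CH:7]/C>>CS(=O)(=O)[N:6]1[O:1][N:9](C)[C@H:2](C#N)[C@H:7]1C`. C2-C7 forms and O1-N6 forms, and these two new bonds close a ring of five atoms: O1, N9, C2, C7 and N6. C2-N9 drops to a single bond, and C7-N6 drops to a single bond. On the left, N9 carries a formal plus and O1 a formal minus; in the ring, both are neutral. The methylsulfonyl group stays on N6, the cyano group on C2, and a methyl group each on N9 and C7.

The step drawn here, read from left to right, is a 1,3-dipolar cycloaddition of a nitrone to an imine. This way round is computed here as a rival to the other one; whether partners of these two kinds take it in an experiment is not said here.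

At the transition state the reacting atoms form a ring of five atoms, and its shape is exo. Anyone planning a reaction asks for one number here, the barrier. How high is it? And does that number stay put when the kind of energy or the method changes?

Unless something else is named, an energy here is an electronic energy at ωB97M-V/def2-TZVP on geometries from B3LYP-D3(BJ)/def2-SVP in the gas phase, and a barrier is counted from the separated molecules. The calculation finds a barrier in electronic energy above the separated molecules at ωB97M-V/def2-TZVP//B3LYP-D3(BJ)/def2-SVP in the gas phase that comes to 25.4 kcal/mol.

Now walk the same saddle point up the ladder of energies. The next rung holds a barrier in electronic energy with zero-point energy above the separated molecules at ωB97M-V/def2-TZVP//B3LYP-D3(BJ)/def2-SVP in the gas phase that comes to 27.0 kcal/mol. One rung on stands a barrier in enthalpy above the separated molecules at ωB97M-V/def2-TZVP//B3LYP-D3(BJ)/def2-SVP in the gas phase that comes to 26.3 kcal/mol. The rung a synthetic chemist usually asks about carries a barrier in free energy (harmonic, 1 atm) above the separated molecules at ωB97M-V/def2-TZVP//B3LYP-D3(BJ)/def2-SVP in the gas phase that comes to 40.6 kcal/mol. With the low modes handled another way, the figure is a barrier in free energy (low modes after Grimme, 1 atm) above the separated molecules at ωB97M-V/def2-TZVP//B3LYP-D3(BJ)/def2-SVP in the gas phase that comes to 41.2 kcal/mol.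

The standard state of a free energy for dissolved molecules is the fixed reference concentration at which each species is taken to be present. Counted that way, the calculation arrives at a barrier in free energy (harmonic, 1 M) above the separated molecules at ωB97M-V/def2-TZVP//B3LYP-D3(BJ)/def2-SVP in the gas phase that comes to 38.7 kcal/mol. Its partner with the other treatment of the low modes is a barrier in free energy (low modes after Grimme, 1 M) above the separated molecules at ωB97M-V/def2-TZVP//B3LYP-D3(BJ)/def2-SVP in the gas phase that comes to 39.3 kcal/mol.

Now keep the structures as they are and change only the method. On the geometries optimised at B3LYP-D3(BJ)/def2-SVP, the saddle point's and those of the minima on both sides, the barrier in electronic energy above the separated molecules in the gas phase comes to 19.5 kcal/mol at B3LYP-D3(BJ)/def2-SVP, 29.8 kcal/mol at B3LYP/6-31G(d), 21.7 kcal/mol at ωB97X-D/def2-SVP, 27.7 kcal/mol at ωB97X-D/def2-TZVP and 25.4 kcal/mol at ωB97M-V/def2-TZVP. Each method can also be set against the one that made the geometries. For the first of these, in electronic energy in the gas phase, the change from B3LYP-D3(BJ)/def2-SVP to ωB97X-D/def2-SVP//B3LYP-D3(BJ)/def2-SVP raises the barrier, counted from the separated molecules, by 2.2 kcal/mol. For the second, in electronic energy in the gas phase, the change from B3LYP-D3(BJ)/def2-SVP to ωB97X-D/def2-TZVP//B3LYP-D3(BJ)/def2-SVP raises the barrier, counted from the separated molecules, by 8.2 kcal/mol. For the third, in electronic energy in the gas phase, the change from B3LYP-D3(BJ)/def2-SVP to B3LYP/6-31G(d)//B3LYP-D3(BJ)/def2-SVP raises the barrier, counted from the separated molecules, by 10.3 kcal/mol.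

Where does the step lead? The path has a reaction energy of 25.0 kcal/mol in electronic energy between the minima at the two ends of the path at B3LYP-D3(BJ)/def2-SVP in the gas phase. The step shows a reaction energy of 17.4 kcal/mol in electronic energy between the minima at the two ends of the path at ωB97M-V/def2-TZVP//B3LYP-D3(BJ)/def2-SVP in the gas phase.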